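`Cl[C:7]1=[CH:1][CH:6]=[CH:5]C1.COC(=O)[CH:2]=[CH2:3]`

Six atoms make up the ring in which everything changes at the saddle point: C7, C1, C6 and C5 from the chlorinated diene `ClC1=CC=CC1`, and C2 and C3 from the acrylate `C=CC(=O)OC`. The labelled reaction is `Cl[C:7]1=[CH:1][CH:6]=[CH:5]C1.COC(=O)[CH:2]=[CH2:3]>>COC(=O)[C@H:2]1[C@:7]2(Cl)C[C@@H:5]([CH:6]=[CH:1]2)[CH2:3]1`. Reading it off the drawings is straightforward. C7 carries the chlorine, and C7-C2 forms. C2 is the alkene carbon that bears the ester group. At the other end of the diene, C5-C3 forms, and C3 is the plain methylene end of the acrylate. Inside the diene, C7-C1 drops to a single bond, C6-C5 drops to a single bond, and C1-C6 rises to a double bond. In the acrylate, C2-C3 drops to a single bond. The product `COC(=O)[C@@H]1C[C@@H]2C=C[C@@]1(Cl)C2` is a bridged bicycle with chlorine at a bridgehead next to the ester-bearing carbon. The calculation locates an endo saddle point with the acrylate s-cis.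

For someone planning a synthesis, the number of interest is the barrier. A barrier always belongs to some level of theory, though. Here the saddle point and the minima on both sides were optimised once, and the other levels were then evaluated as single points on those structures. How much does the quoted barrier depend on which level is named? Which way does each change of level move it?

The conventions come before any energy: the level is B3LYP-D3(BJ)/def2-SVP in the gas phase and the energies are given in electronic energy, unless something else is named; a barrier is counted from the separated molecules.

The shifts are told before the barriers themselves. Keeping the same functional name and taking the other basis set, in electronic energy in the gas phase, the change from B3LYP-D3(BJ)/def2-SVP to B3LYP-D3(BJ)/def2-TZVP//B3LYP-D3(BJ)/def2-SVP raises the barrier, counted from the separated molecules, by 4.3 kcal/mol. Turning to the remaining level, in electronic energy in the gas phase, the change from B3LYP-D3(BJ)/def2-SVP to ωB97X-D/6-311+G(d,p)//B3LYP-D3(BJ)/def2-SVP raises the barrier, counted from the separated molecules, by 6.5 kcal/mol.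

Now the barriers, in the same order of levels. At the geometry's own level the calculation finds a 6.3 kcal/mol barrier in electronic energy above the separated molecules at B3LYP-D3(BJ)/def2-SVP in the gas phase. The single points on the same structures then give a 10.7 kcal/mol barrier in electronic energy above the separated molecules at B3LYP-D3(BJ)/def2-TZVP//B3LYP-D3(BJ)/def2-SVP in the gas phase. For the last level the computed value is a 12.8 kcal/mol barrier in electronic energy above the separated molecules at ωB97X-D/6-311+G(d,p)//B3LYP-D3(BJ)/def2-SVP in the gas phase.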